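Which bonds have to be made and which broken to get from left to right in `CC[S@@:6]([CH2:9][CH3:5])=[N:7]C(=O)c1cc(F)cc(F)c1>>[CH2:5]=[CH2:9].CC[S:6][NH:7]C(=O)c1cc(F)cc(F)c1`?

H5-N7 has to be made, and H5-C5 and C9-S6 have to be broken. The step drawn here, read from left to right, is a syn elimination of a sulfilimine over five centres, the nitrogen taking the beta hydrogen, giving an alkene and a sulfenamide.

The molecule on the left, `CC[S:6]([CH2:9][CH3:5])=[N:7]C(=O)c1cc(F)cc(F)c1`, is the sulfilimine: S6 bears two ethyl groups and a double bond to N7. In the reacting ethyl group, C9 is the methylene carbon on S6 and C5 is the methyl carbon, and H5 is one of the three hydrogens on C5. N7 carries an acyl group: a carbonyl carbon joined to a benzene ring that has a fluorine atom at both positions meta to that carbon.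

H5 passes from C5 to N7. C9 leaves S6, and C5-C9, a single bond in the sulfilimine, rises to a double bond. That pair of carbons comes away as the alkene, `[CH2:5]=[CH2:9]`, which is ethene with C5 and C9 as its two methylene ends. The other product is the sulfenamide `CC[S:6][NH:7]C(=O)c1cc(F)cc(F)c1`. In it S6 bears an ethyl group and a single bond to N7, while N7 bears S6, the former H5 and the acyl group. The sulfur-nitrogen link is drawn double on the left and single on the right.

Barriers are told in electronic energy, at B3LYP-D3(BJ)/def2-SVP; no structure was relaxed in a solvent model: each such model acts on the gas-phase geometries as they are; every barrier is taken from the reactant at its lowest located minimum. This step's barrier stands at 26.1 kcal/mol in the gas phase and at 27.9 kcal/mol in a conductor-like polarizable continuum model of toluene: a change of +1.8 kcal/mol. With 75 steps of this class counted, the barrier shifts by a median of +1.7 kcal/mol, in eight of ten steps by +0.7 kcal/mol to +2.5 kcal/mol; this step is one of the counted; it lies within that span. Where a further step of this class comes in, the estimate of the barrier in the conductor-like model of toluene is the value in the gas phase plus 1.7 kcal/mol; the margin that goes with the estimate is 1.0 kcal/mol, the span's greatest distance from the median; the margin takes up the spread of the shift: how near a continuum model comes to a real solvent is another matter; with 1.0 kcal/mol of margin on 1.7 kcal/mol, eight cases of ten share the sign of the shift, while its size runs from +0.7 kcal/mol to +2.5 kcal/mol. For the step at hand, 26.1 kcal/mol plus 1.7 kcal/mol gives 27.8 kcal/mol; in the conductor-like model of toluene the calculation finds 27.9 kcal/mol; the two lie 0.1 kcal/mol apart, inside the margin; without the 1.7 kcal/mol of the rule the gap is 1.8 kcal/mol. This step's gas-phase barrier is better taken from ωB97M-V/def2-TZVP, which on the same geometries gives 37.4 kcal/mol.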